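`C[C:7]1=[C:9](F)[CH2:2][S:8](=O)(=O)[CH2:1]1>>C[C:7]([C:9](F)=[CH2:2])=[CH2:1].O=[S:8]=O`

`C[C:7]1=[C:9](c2cccc(Cl)c2)[CH2:2][S:8](=O)(=O)[CH2:1]1>>C[C:7]([C:9](c1cccc(Cl)c1)=[CH2:2])=[CH2:1].O=[S:8]=O`

The two reactions shown share their class: either one, taken from left to right as drawn, is a cheletropic loss of sulfur dioxide from a 3-sulfolene to a diene.

Single change between the two: C9 carries a fluorine atom in the fluoro member and a 3-chlorophenyl ring in the 3-chlorophenyl member. Left-hand side, for each member: one molecule, a five-membered ring that holds a sulfur with two oxygens on it and one carbon-carbon double bond, plus a methyl group. Reading round the ring: S8, C1, C7, C9, C2, and back to S8; the double bond joins C7 and C9, and the methyl group is on C7. Right-hand side, for each member: two separate molecules, sulfur dioxide, made of S8 and its two oxygens, and an open-chain diene with the carbon skeleton C1, C7, C9, C2. Bond changes, the same in both members: C2-S8 and C1-S8 break, C2-C9 rises to a double bond, C7-C1 rises to a double bond, and C9-C7 drops to a single bond. No new bond joins two atoms that were unbonded on the left. The changed group stands on C9 on both sides, so right on an atom whose bonds change, and C9 is bonded to C2, one of the two carbons that lose sulfur. In the 3-chlorophenyl member one ring carbon is the attachment point to C9, and the chlorine stands meta to it, further off from the changing bonds.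

The four numbers rest on the structures optimised in the gas phase; lower means more negative or less positive, and a lower member is named only where the two differ by more than 1.0 kcal/mol; a reaction energy is, for both members, the difference between the separate, relaxed molecules of the two sides, left-hand side subtracted from right-hand side; what is compared throughout is the electronic reaction energy at B3LYP-D3(BJ)/def2-SVP.

In the gas phase the fluoro member shows a reaction energy of 5.1 kcal/mol, the 3-chlorophenyl member one of 10.2 kcal/mol; the fluoro member's reaction energy is the lower of the two, by 5.1 kcal/mol.

In a conductor-like polarizable continuum model of toluene the reaction energy of the fluoro member is 6.8 kcal/mol and that of the 3-chlorophenyl member 12.5 kcal/mol; the fluoro member's reaction energy is the lower of the two, by 5.7 kcal/mol.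

The difference, the 3-chlorophenyl member's reaction energy less the fluoro member's, is what a formal exchange would cost or give: the 3-chlorophenyl member's reaction forwards together with the fluoro member's backwards.

Putting the conductor-like model of toluene in place of the gas phase shifts the fluoro member's reaction energy by +1.7 kcal/mol and the 3-chlorophenyl member's by +2.3 kcal/mol; the difference reads +5.1 kcal/mol in the gas phase and +5.7 kcal/mol in the conductor-like model of toluene and so changes by 0.6 kcal/mol.

In this class, where 365 pairs of 285 reactions are counted, one reaction energy shifts by 1.7 kcal/mol and a pair's difference by 0.2 kcal/mol (median sizes); in eight pairs out of ten the difference changes by 0.5 kcal/mol at most; a lower member is named in the gas phase in 269 pairs; in the conductor-like model of toluene that member stays lower in 262, gives way in none, and the call is too close in 7; this pair was itself counted.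

Looking ahead to the next pair of this class, the difference in the gas phase serves as the estimate in the conductor-like model of toluene, to within 0.5 kcal/mol eight times out of ten; the lower member stays the lower in 262 of 269 pairs that can be ranked; single reaction energies are shifted at least twice as much, 1.7 kcal/mol against 0.2 kcal/mol in the median; the accuracy of the continuum model is not what these counts test.

This pair's own difference changes by 0.6 kcal/mol between the two settings, outside the rule's 0.5 kcal/mol; and the fluoro member keeps the lower reaction energy from the gas phase to the conductor-like model of toluene.

How often such an estimate holds was counted on some computed cases of the class; for further cases it may hold less often.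

With the geometries unchanged, a better level, ωB97M-V/def2-TZVP, gives gas-phase reaction energies of +15.1 kcal/mol for the fluoro member and +19.3 kcal/mol for the 3-chlorophenyl member.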